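Look at the reactant `C=[CH:7][C:8](=O)C/[CH:5]=[CH:3]\N` and see what sits where. C8 is a carbonyl carbon. On one side it carries the vinyl group through C7, on the other a methylene group that leads on to C5. C5 is doubly bonded to C3, and C3 bears the amino group. Now the product, `C=[CH:7][C@@H:3](N)[C@H:5]1C[C:8]1=O`. There C8, the methylene carbon and C5 make a ring of three atoms that keeps the carbonyl oxygen, while C3 has the amino group, the vinyl group and the ring carbon C5 around it.

Which bonds have to change for that? C8-C5 forms and C3-C7 forms. C8-C7 breaks. C3-C5 drops to a single bond. The reacting atoms C8, C5, C3 and C7 form a ring of four atoms at the transition state.

What would you say from the structures alone? A forecaster who saw no number reasoned that the amino group pushes electron density through C3 into C5, so that C5 should attack the carbonyl carbon as the opening move. It reasoned that C3 would then become the place that accepts the vinyl carbon. The forecaster judged the departure of a vinyl carbon from C8 to be the harder and later event. It therefore expected one saddle point on a path in two stages, with ring closure expected ahead of the migration. The forecaster argued that the product gives up the conjugation of both ends and gains a three-membered ring, so the transition state should be late. For the same reasons it expected a high barrier.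

Now walk along the computed path with me. Two conventions before you start: by bond order is meant the Wiberg bond order in the IAO basis, by charge the IAO charge. And energies are given in electronic energy at B3LYP-D3(BJ)/def2-SVP in the gas phase, unless something else is named, and a barrier is counted from the minimum at the reactant end of the path.

Stand at the reactant end of the stretch and look at the three distances around C8, C5, C3 and C7. There, 2% into the stretch of the path in which the bonds change, the electronic energy at B3LYP-D3(BJ)/def2-SVP in the gas phase stands at 22.4 kcal/mol above the minimum at the reactant end of the path; C8-C5 is 2.06 Å long (bond order 0.14), C3-C7 is 2.65 Å long (0.02), C8-C7 is 1.50 Å long (0.99).

Where on the way does the top of the path come? In the calculation, the transition state comes at 58% of the stretch of the path in which the bonds change. On its position, the blind forecast that the transition state would be late does not hold: judged by how far the bond changes have come, the transition state is central.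

How high is that top? The path's own level yields a barrier of 83.2 kcal/mol in electronic energy above the minimum at the reactant end of the path at B3LYP-D3(BJ)/def2-SVP in the gas phase. A single-point energy on the same geometry comes out as a barrier of 85.9 kcal/mol in electronic energy above the minimum at the reactant end of the path at ωB97M-V/def2-TZVP//B3LYP-D3(BJ)/def2-SVP in the gas phase. For the height, the blind forecast of 40.0 kcal/mol for the barrier in electronic energy above the minimum at the reactant end of the path at B3LYP-D3(BJ)/def2-SVP in the gas phase was 43.2 kcal/mol too low.

Do the bonds change one by one? Take the ring-closing bond: C8-C5 reaches half of its change at 37% of the stretch of the path in which the bonds change. For the bond that lets the vinyl group go, C8-C7 reaches half of its change at 62% of that stretch. The sequence: the blind forecast that C8-C5 would change before C8-C7 along the path holds: along the path C8-C7 lags behind C8-C5. The bond that receives the vinyl group is the remaining one to ask about, and along the path C3-C7 lags behind C8-C5.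

Does the path then fall into separate parts? The blind forecast that the path would run in two stages does not hold: the path has a single stage.

Finally go to the product end of the stretch and look at the same three distances once again, now with the small ring in view. Here, 98% into the stretch of the path in which the bonds change, the electronic energy at B3LYP-D3(BJ)/def2-SVP in the gas phase stands at 47.3 kcal/mol above the minimum at the reactant end of the path; C8-C5 is 1.48 Å long (bond order 0.93), C3-C7 is 1.61 Å long (0.93), C8-C7 is 2.26 Å long (0.07).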